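Before any energy, look at what sits on the ring in `CC[C:7]1=[C:1](Cl)[CH2:9][O:6][C:5](=O)[CH2:3]1>>CC[C:7]([C:1](Cl)=[CH2:9])=[CH2:3].O=[C:5]=[O:6]`. C7 carries the ethyl group and C1, right next to it, carries the chlorine, and a double bond joins those two carbons. C9, a methylene, is attached to C1 and is bonded to the ring oxygen O6. C3, the other methylene, stands between C7 and C5. C5 is the carbonyl carbon, bonded to O6 as well, so the ester group lies inside the ring. Walk round it and you count six atoms: C7, C1, C9, O6, C5 and C3.

Now read across the arrow. The right side holds two molecules, the diene `[CH2:9]=[C:1](Cl)[C:7](=[CH2:3])CC` and carbon dioxide, `O=[C:5]=[O:6]`, and no atom has come in from outside. Carbon dioxide takes C5, O6 and the carbonyl oxygen with it, so the ester group is the part that leaves. Two ring bonds must go for that: C3-C5 breaks and C9-O6 breaks. O6-C5 rises to a double bond, which gives the small molecule its pair of carbon-oxygen double bonds. What stays behind is a chain of four carbons, C3, C7, C1 and C9, with methylene ends at C3 and C9. C3-C7 rises to a double bond, C1-C9 rises to a double bond, and C7-C1 drops to a single bond. The ethyl group stays on C7 and the chlorine stays on C1, and these two carbons are the inner pair of the diene. For anyone who wants that diene, the practical question is the price of this one step: how high is the barrier?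

No structure was relaxed in a solvent: each number there rests on single points at the gas-phase geometries and is set against the gas phase; energies are electronic, at B3LYP-D3(BJ)/def2-SVP, the barrier counted from the minimum at the reactant end of the path; 0.5 kcal/mol or less counts as about the same. In the calculation, the loss of carbon dioxide from the ring has a barrier of 39.9 kcal/mol in the gas phase. In acetonitrile the conductor-like model lowers the barrier by 2.6 kcal/mol and SMD lowers it by 2.0 kcal/mol. In toluene the conductor-like model lowers the barrier by 1.3 kcal/mol and SMD lowers it by 0.6 kcal/mol. In the conductor-like model the barrier comes out 1.3 kcal/mol lower in acetonitrile than in toluene. The charges are IAO charges. The labelled atoms are the ring atoms C1, C3, C5, C7, C9 and O6 as drawn, and at them C3-C5 and C9-O6 break, C3-C7, C1-C9 and O6-C5 rise to double bonds, and C7-C1 drops to a single bond. At the transition state the labelled atoms bear 0.29 e more charge, signs aside, than at the reactant end of the path. Take 100 steps computed alike whose labelled atoms bear over 0.10 e more charge, signs aside, at the transition state: acetonitrile in the conductor-like model lowers the barrier in 64 of them, leaves it about the same in 20 and raises it in 16; this step is among the 64 with the lower barrier; in SMD acetonitrile lowers this step's barrier.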